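Look at what sits around the reacting atoms in `C[C:3](=[S:5])[O:4][c:8]1cccc(-c2ccccc2F)c1>>C[C:3]([S:5][c:8]1cccc(-c2ccccc2F)c1)=[O:4]`. C3 carries a methyl group, a double bond to S5 and a single bond to O4, and O4 links C3 to C8, a carbon of a benzene ring.

The step drawn here, read from left to right, is a 1,3 shift of an aryl group from oxygen to sulfur in O-aryl thiono compounds.

S5 has C3 as its one neighbour in the reactant, while O4 has two neighbours, C3 and C8. All the reacting atoms lie in the chain S5, C3, O4, C8: S5 and C8 share no bond in the reactant, and C3 and O4 stand between them. C8 bears no hydrogen, and each of its two ring neighbours bears one. Meta to C8, the ring carries a second benzene ring, joined by a single carbon-carbon bond. That second ring holds one fluorine, on the carbon ortho to the link between the two rings, and four hydrogens.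

At C8, one bond breaks and one forms: C8-O4 breaks and C8-S5 forms, in the same step. The drawing also changes between C3 and its two neighbours from the chain: C3-O4 rises to a double bond, and C3-S5 drops to a single bond. In the product, `C[C:3](=[O:4])[S:5][c:8]1cccc(-c2ccccc2F)c1`, S5 now bears C3 and C8, and O4 is a carbonyl oxygen bound to C3 alone.

In the steps of this class one molecule passes through the saddle point; either barrier is a height above the reactant at its lowest located minimum; energies, harmonic frequencies and geometries are from B3LYP-D3(BJ)/def2-SVP, the gas ideal, 1 atm, 298.15 K.

From electronic to Gibbs free energy a barrier adds three changes: zero-point energy, thermal enthalpy, and entropy times minus the temperature.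

A correction of -1.9 kcal/mol leads from this step's barrier of 42.4 kcal/mol in electronic energy to 40.5 kcal/mol in free energy.

Four in five corrections among 253 counted steps of this class fall between -1.8 kcal/mol and -0.4 kcal/mol; the median is -1.1 kcal/mol; the step told here lies under that range.

A margin of 0.7 kcal/mol around the electronic barrier less 1.1 kcal/mol took in at least four in five of these steps: keep it for a further step.

On this step the rule predicts 41.3 kcal/mol, the calculation finds 40.5 kcal/mol, 0.8 kcal/mol away, outside the margin.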